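`CC(=O)/[CH:9]=[N+:8](/C)[O-:1].N#CC[CH:5]=[CH2:3]>>CC(=O)[C@@H:9]1[N:8](C)[O:1][CH2:3][C@@H:5]1CC#N`

`CC(=O)/[CH:9]=[N+:8](/C)[O-:1].O=[N+]([O-])[CH:5]=[CH2:3]>>CC(=O)[C@@H:9]1[N:8](C)[O:1][CH2:3][C@@H:5]1[N+](=O)[O-]`

Taken from left to right as drawn, the one reaction is a 1,3-dipolar cycloaddition of a nitrone to an alkene and so is the other.

Both members have the same nitrone on the left-hand side, `CC(=O)/[CH:9]=[N+:8](/C)[O-:1]`: C9 carries an acetyl group and is double-bonded to N8, while N8 carries a methyl group and O1, with a formal positive charge on N8 and a formal negative charge on O1. Beside it stands an alkene with a methylene end, C3, and a substituted carbon, C5: `N#CC[CH:5]=[CH2:3]` in the cyanomethyl member and `O=[N+]([O-])[CH:5]=[CH2:3]` in the nitro member. The right-hand side of each member is one molecule containing a five-membered ring of O1, N8, C9, C5 and C3. Two new bonds close this ring in both members: C9-C5 and O1-C3. C9-N8 drops to a single bond, and C5-C3 drops to a single bond. The formal charges on N8 and O1 are gone. The one group that is changed is the group on C5, an atom whose bonds change, and it stays on C5 on both sides. In the cyanomethyl member, a methylene carbon is bonded to C5 and carries the cyano group, one atom off the ring. In the nitro member, the nitrogen of the nitro group is bonded directly to C5.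

Either member's reaction energy is a difference between the separate, relaxed molecules of the two sides: right-hand side less left-hand side; two reaction energies within 1.0 kcal/mol of each other are too close to call; otherwise the more negative one is named as the lower; what is compared throughout is the electronic reaction energy at B3LYP-D3(BJ)/def2-SVP; in the solvent model no structure is relaxed again: reactants and products stand as optimised in the gas phase.

Taken in the gas phase, the reaction energy is -26.2 kcal/mol in the cyanomethyl member's case and -24.7 kcal/mol in the nitro member's: a difference of 1.5 kcal/mol, and the cyanomethyl member lies lower.

The reaction energies in a conductor-like polarizable continuum model of toluene are -24.5 kcal/mol (the cyanomethyl member) and -23.2 kcal/mol (the nitro member); the two differ by 1.3 kcal/mol, with the cyanomethyl member the lower.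

Subtracting the cyanomethyl member's reaction energy from the nitro member's gives the energy of a formal exchange: the nitro member's reaction forwards, the cyanomethyl member's backwards.

As the medium changes, the cyanomethyl member's reaction energy shifts by +1.7 kcal/mol, the nitro member's by +1.5 kcal/mol; the difference between the two changes by 0.2 kcal/mol, from +1.5 kcal/mol to +1.3 kcal/mol.

From 353 reactions of this class 286 pairs were formed and counted: one reaction energy shifts by 2.1 kcal/mol and a pair's difference by 0.4 kcal/mol (median sizes); in eight pairs out of ten the difference changes by 0.7 kcal/mol at most; ranking is possible in the gas phase for 195 pairs: in the conductor-like model of toluene the ranking comes out the same in 176, opposite in none, too close to call in 19; this pair is part of that count.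

If a further pair from the class is to be judged, take the difference in the conductor-like model of toluene to be its value in the gas phase: within 0.7 kcal/mol of that value eight times out of ten; the ranking is kept in 176 of 195 ranked pairs; for a single reaction energy the median shift is 2.1 kcal/mol, two times the difference's 0.4 kcal/mol or more; agreement between the two settings is counted; the accuracy of the continuum model is a separate matter.

This pair's own difference changes by 0.2 kcal/mol between the two settings, within the rule's 0.7 kcal/mol; the ranking is the same both times: the cyanomethyl member lies lower in the gas phase and in the conductor-like model of toluene.

How often such an estimate holds was counted on some computed cases of the class; for further cases it may hold less often.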